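Two reactions, one changed group. Drawn, the ketene is `C[CH:6]=[C:4]=O` in the methyl member and `O=[C:4]=[CH:6]F` in the fluoro member; the partner in both is the aldehyde `C[Si](C)(C)OC[CH:7]=[O:9]`. C4 is the central ketene carbon, C6 the terminal one, C7 the aldehyde carbon and O9 the aldehyde oxygen. The methyl or fluoro group sits directly on C6, an atom that gains a bond: C6-C7 forms, and C4-O9 forms as well. C7 carries the silyl ether arm in both members. The product is a four-membered lactone.

From these structures the forecaster reasoned that the aldehyde oxygen would attack C4 and that negative charge would gather on C6. The forecaster argued that fluorine would make C4 more electrophilic and support that charge. It reasoned that methyl would push electron density into the ketene and disfavor charge on C6. The forecaster expected the fluoro member to have the lower barrier by a clear margin.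

For the energies, the level is ωB97M-V/def2-TZVP//B3LYP-D3(BJ)/def2-SVP in the gas phase and the energies are given in electronic energy, unless something else is named; a barrier is counted from the separated molecules. The blind forecast that the fluoro member would have the lower barrier holds: the barrier in electronic energy above the separated molecules at ωB97M-V/def2-TZVP//B3LYP-D3(BJ)/def2-SVP in the gas phase for the methyl member, 19.9 kcal/mol, is higher than that for the fluoro member, 9.6 kcal/mol. As for the size of the difference, the blind forecast of 4.0 kcal/mol for the gap by which the fluoro member would lie below the other, both barriers taken in electronic energy above the separated molecules at ωB97M-V/def2-TZVP//B3LYP-D3(BJ)/def2-SVP in the gas phase, came out 6.3 kcal/mol too small. Put as one step across the pair, the barrier in electronic energy above the separated molecules at ωB97M-V/def2-TZVP//B3LYP-D3(BJ)/def2-SVP in the gas phase of the methyl member lies 10.3 kcal/mol above that of the fluoro member. Beside that, the barrier in electronic energy above the separated molecules at B3LYP-D3(BJ)/def2-SVP in the gas phase for the methyl member, 16.1 kcal/mol, is higher than that for the fluoro member, 5.6 kcal/mol.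

Now the transition states, one bond at a time. The bond orders are of Wiberg's kind, in the IAO basis, at B3LYP-D3(BJ)/def2-SVP. On position along the path, the transition state is early in both members. The varied group stands on C6. The bond to ask about next is C6-C7. At the saddle point, C6-C7 at the transition state of the fluoro member, 2.30 Å, is longer than that bond at the transition state of the methyl member, 2.19 Å. On the bond order of the same bond, the share of its change in bond order that C6-C7 has made at the transition state of the methyl member, 36%, is larger than that at the transition state of the fluoro member, 27%. Then C4-O9, the other new bond: the two members are about the same in the C4-O9 distance and the share of its change in bond order that C4-O9 has made, all at the transition state. Inside each member, the two new bonds compare directly: C4-O9 and C6-C7 are about equally far along at the transition state of the fluoro member, and C6-C7 and C4-O9 are about equally far along at the transition state of the methyl member.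

Where the step ends, the reaction energy in electronic energy between the separate, relaxed molecules of the two sides at ωB97M-V/def2-TZVP//B3LYP-D3(BJ)/def2-SVP in the gas phase for the methyl member, -37.3 kcal/mol, is higher than that for the fluoro member, -47.8 kcal/mol. Does the C6-C7 distance at the transition state go along with the barrier here? In this pair the lower barrier in electronic energy above the separated molecules at ωB97M-V/def2-TZVP//B3LYP-D3(BJ)/def2-SVP in the gas phase goes with the longer C6-C7 distance at the transition state.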